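Start with what you can read off the drawing, `COC(=O)[C:1]#[N+:3][N-:2]C.CCS(=O)(=O)[C:5]#[N:9]>>CCS(=O)(=O)[c:5]1[n:2](C)[n:3][c:1](C(=O)OC)[n:9]1`. What sits on the reacting atoms? C1 carries the ester group, N2 carries a methyl group, and C5 carries a sulfonyl group with an ethyl group on its sulfur. As drawn, from left to right, this step is a 1,3-dipolar cycloaddition of a nitrile imine to a cyano group.

What are you looking at on the left? One molecule, `C[N-:2][N+:3]#[C:1]C(=O)OC`, holds a chain of three reacting atoms, C1, N3 and N2: C1 is triple-bonded to N3, N3 bears a formal positive charge, and N2 bears a formal negative charge. The other molecule, `CCS(=O)(=O)[C:5]#[N:9]`, brings a triple bond between C5 and N9, with N9 as the terminal nitrogen of the cyano group. And on the right? The product, `CCS(=O)(=O)[c:5]1[n:9][c:1](C(=O)OC)[n:3][n:2]1C`, is one molecule built on a five-membered triazole ring of C1, N3, N2, C5 and N9.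

Which bonds are new? Two bonds form: C1-N9 joins the carbon with the ester group to the cyano nitrogen, and N2-C5 joins the nitrogen with the methyl group to the carbon with the sulfonyl group. Which bonds are gone? None of the drawn connections breaks. C1-N3 and N9-C5 are triple bonds on the left, and each is drawn as a double bond in the ring on the right. The product is drawn with no formal charges. In the ring, the ester group and the sulfonyl group stand on the two carbons, with N9 between them.

The two reaction energies told here are taken between the separate, relaxed molecules of the two sides, as the product side's energy less the reactant side's; geometries, harmonic frequencies and energies are all computed at B3LYP-D3(BJ)/def2-SVP in the gas phase; in this class two molecules become one. This step's reaction energy: -94.9 kcal/mol in electronic energy, -89.7 kcal/mol with zero-point energy; the correction is +5.2 kcal/mol. The correction is a change in zero-point energy, the energy that every vibration keeps even at absolute zero: where two molecules join, part of their translation and rotation turns into new vibrations, which add to the product side's zero-point energy. Taking every class together, over 22,029 computed steps in which two molecules become one, none larger than 28 non-hydrogen atoms, the corrections have their median at +4.5 kcal/mol; +3.4 kcal/mol to +5.6 kcal/mol holds four in five; a step of an unknown class can go by this: add 4.5 kcal/mol to its electronic reaction energy, give or take 1.1 kcal/mol. That margin comes from the classes counted, most of them cycloadditions, and holds less often outside them. For the 63 steps counted in this class alone the correction has a median of +5.4 kcal/mol and spans +5.0 kcal/mol to +6.5 kcal/mol in four cases of five; the step told here stands inside that range. The class's rule gives a further step's reaction energy with zero-point energy as its electronic reaction energy plus 5.4 kcal/mol, give or take 1.1 kcal/mol, as far as that range reaches from the median; the two margins come from how far the corrections scatter; the error of the level itself is in neither. Here the rule by the count of molecules yields -90.4 kcal/mol and the calculation -89.7 kcal/mol: a gap of 0.7 kcal/mol, inside that rule's margin of 1.1 kcal/mol. With the class's median instead, -94.9 kcal/mol plus 5.4 kcal/mol makes -89.5 kcal/mol, 0.2 kcal/mol away from the computed -89.7 kcal/mol, inside the class's margin of 1.1 kcal/mol; here the class's rule comes nearer.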